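How high is the barrier between this ketene and this aldehyde, and which number do I call the barrier?

Start from the drawing: `CC(C)[C:7]([C:1](C)=[O:4])=[C:8]=[O:10].C[CH:5]=[O:9]>>CC(C)[C:7]1=[C:1](C)[O:4][C@H:5](C)[O:9][C:8]1=[O:10]`. On the left, C7 carries an isopropyl group and is joined to C1, which bears a methyl group and the ketone oxygen O4. C7 is doubly bonded to C8, and C8 is doubly bonded to O10. The aldehyde has a methyl group and a hydrogen on C5, which is doubly bonded to O9. Two bonds form, O4-C5 and C8-O9, and they close a six-membered ring of C1, C7, C8, O9, C5 and O4. C1-C7 rises to a double bond, while O4-C1, C7-C8 and C5-O9 each drop to a single bond.

As drawn, from left to right, this step is a [4+2] cycloaddition of an alpha-oxoketene with a carbonyl compound to a 1,3-dioxin-4-one.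

The forecaster reasoned that C8, a ketene carbon, would be highly electrophilic. It reasoned that the acyl group on C7 would make C8 still poorer in electrons. The forecaster pictured a concerted path in which the C8-O9 bond would be well advanced and the O4-C5 bond would lag. The forecaster inferred its figure for the barrier from that polar, asynchronous path. For the reaction energy, the forecaster reasoned that two pi bonds would give way to two strong carbon-oxygen sigma bonds. It assumed that the conjugation of the ketene would partly survive in the product.

Let us put energies on this. For what comes next, the level is ωB97M-V/def2-TZVP//B3LYP-D3(BJ)/def2-SVP in the gas phase and the energies are given in electronic energy, unless something else is named; a barrier is counted from the separated molecules. The calculation gives a barrier in electronic energy above the separated molecules at ωB97M-V/def2-TZVP//B3LYP-D3(BJ)/def2-SVP in the gas phase that comes to 7.4 kcal/mol. The blind forecast of 13.0 kcal/mol for the barrier in electronic energy above the separated molecules at ωB97M-V/def2-TZVP//B3LYP-D3(BJ)/def2-SVP in the gas phase came out 5.6 kcal/mol too high.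

That is one barrier among several, so take the kinds of energy in turn. Zero-point energy brings a barrier in electronic energy with zero-point energy above the separated molecules at ωB97M-V/def2-TZVP//B3LYP-D3(BJ)/def2-SVP in the gas phase that comes to 9.3 kcal/mol. Next stands a barrier in enthalpy above the separated molecules at ωB97M-V/def2-TZVP//B3LYP-D3(BJ)/def2-SVP in the gas phase that comes to 8.5 kcal/mol.

The free energy of activation is the free-energy gap between the saddle point and its starting point, and it is the quantity that enters the rate constant.

The harmonic treatment yields a barrier in free energy (harmonic, 1 atm) above the separated molecules at ωB97M-V/def2-TZVP//B3LYP-D3(BJ)/def2-SVP in the gas phase that comes to 21.5 kcal/mol. Treating the low modes differently yields a barrier in free energy (low modes after Grimme, 1 atm) above the separated molecules at ωB97M-V/def2-TZVP//B3LYP-D3(BJ)/def2-SVP in the gas phase that comes to 22.2 kcal/mol. A change of standard state brings us to a barrier in free energy (harmonic, 1 M) above the separated molecules at ωB97M-V/def2-TZVP//B3LYP-D3(BJ)/def2-SVP in the gas phase that comes to 19.6 kcal/mol. Its counterpart for the low modes is a barrier in free energy (low modes after Grimme, 1 M) above the separated molecules at ωB97M-V/def2-TZVP//B3LYP-D3(BJ)/def2-SVP in the gas phase that comes to 20.3 kcal/mol.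

So far every figure has counted from the separated molecules. The two partners can also sit together as a complex at the reactant end of the path. From that minimum, the step has a barrier in electronic energy above the complex of the two partners at ωB97M-V/def2-TZVP//B3LYP-D3(BJ)/def2-SVP in the gas phase that comes to 11.8 kcal/mol. The same minimum carries a barrier in free energy (harmonic, 1 M) above the complex of the two partners at ωB97M-V/def2-TZVP//B3LYP-D3(BJ)/def2-SVP in the gas phase that comes to 14.5 kcal/mol. Counted from the complex of the two partners the barrier in electronic energy at B3LYP-D3(BJ)/def2-SVP in the gas phase is 5.7 kcal/mol higher than counted from the separated molecules. Keep basis-set superposition in mind: with a double-zeta basis, partners that sit close use each other's basis functions, so the complex and the saddle point both come out a few kcal/mol too low relative to the separated molecules.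

Now to where the step leads. The path has a reaction energy in electronic energy between the minima at the two ends of the path at ωB97M-V/def2-TZVP//B3LYP-D3(BJ)/def2-SVP in the gas phase that comes to -28.0 kcal/mol. It also has a reaction energy in electronic energy between the minima at the two ends of the path at B3LYP-D3(BJ)/def2-SVP in the gas phase that comes to -27.7 kcal/mol. The two sides show a reaction energy in electronic energy between the separate, relaxed molecules of the two sides at ωB97M-V/def2-TZVP//B3LYP-D3(BJ)/def2-SVP in the gas phase that comes to -32.4 kcal/mol. The blind forecast of -28.0 kcal/mol for the reaction energy in electronic energy between the separate, relaxed molecules of the two sides at ωB97M-V/def2-TZVP//B3LYP-D3(BJ)/def2-SVP in the gas phase came out 4.4 kcal/mol too high.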